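On the left of `Clc1ccc([C@H:1]([F:7])[CH2:6][SiH3:5])cc1>>[F:7][SiH3:5].Clc1ccc([CH:1]=[CH2:6])cc1`, C1 carries the fluorine atom F7 and a para-chlorophenyl ring. Its neighbour C6 is a methylene carbon that carries the silyl group, with Si5 as its silicon. Si5-F7 forms, Si5-C6 and C1-F7 break, and C6-C1 rises to a double bond.

As drawn, from left to right, this step is a four-centre beta-elimination of a 2-substituted ethylsilane.

What should such a step pay? The forecaster reasoned that breaking the carbon-fluorine bond would be expensive. It thought that the new silicon-fluorine bond would rank among the strongest single bonds available. It argued that the new pi bond would gain from conjugation with the aryl ring. It concluded that the reaction should run clearly downhill.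

What should it cost? The forecaster pictured all the bond changes inside one cyclic transition state with no outside help. It reasoned that the carbon-fluorine bond would stretch first and leave partial positive charge on the benzylic C1. It expected the ring and the neighbouring silyl group to stabilise that charge. It judged that silicon would accept the approaching fluorine easily. It concluded that these aids would offset part of the cost of the strong carbon-fluorine bond.

How high is the saddle point? Unless something else is named, barriers are counted from the reactant at its lowest located minimum and given in electronic energy, in the gas phase, at ωB97M-V/def2-TZVP//B3LYP-D3(BJ)/def2-SVP. The calculation finds a barrier of 30.2 kcal/mol in electronic energy above the reactant at its lowest located minimum at ωB97M-V/def2-TZVP//B3LYP-D3(BJ)/def2-SVP in the gas phase. The blind forecast of 33.0 kcal/mol for the barrier in electronic energy above the reactant at its lowest located minimum at ωB97M-V/def2-TZVP//B3LYP-D3(BJ)/def2-SVP in the gas phase turned out 2.8 kcal/mol too high.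

What does the same saddle point give in other kinds of energy? Zero-point energy comes in with a barrier of 28.9 kcal/mol in electronic energy with zero-point energy above the reactant at its lowest located minimum at ωB97M-V/def2-TZVP//B3LYP-D3(BJ)/def2-SVP in the gas phase. Going from electronic energy to electronic energy with zero-point energy at B3LYP-D3(BJ)/def2-SVP in the gas phase lowers the barrier, counted from the reactant at its lowest located minimum, by 1.3 kcal/mol.

The enthalpy of activation is the enthalpy of the saddle point minus that of the reactant. Its entry here is a barrier of 28.7 kcal/mol in enthalpy above the reactant at its lowest located minimum at ωB97M-V/def2-TZVP//B3LYP-D3(BJ)/def2-SVP in the gas phase. Going from electronic energy to enthalpy at B3LYP-D3(BJ)/def2-SVP in the gas phase lowers the barrier, counted from the reactant at its lowest located minimum, by 1.5 kcal/mol.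

Free energy then gives a barrier of 29.1 kcal/mol in free energy (harmonic, 1 atm) above the reactant at its lowest located minimum at ωB97M-V/def2-TZVP//B3LYP-D3(BJ)/def2-SVP in the gas phase. Another treatment of the low modes gives a barrier of 29.2 kcal/mol in free energy (low modes after Grimme, 1 atm) above the reactant at its lowest located minimum at ωB97M-V/def2-TZVP//B3LYP-D3(BJ)/def2-SVP in the gas phase. Another standard state gives a barrier of 29.1 kcal/mol in free energy (harmonic, 1 M) above the reactant at its lowest located minimum at ωB97M-V/def2-TZVP//B3LYP-D3(BJ)/def2-SVP in the gas phase and a barrier of 29.2 kcal/mol in free energy (low modes after Grimme, 1 M) above the reactant at its lowest located minimum at ωB97M-V/def2-TZVP//B3LYP-D3(BJ)/def2-SVP in the gas phase.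

What happens when the structures stay and the level changes? One set of structures, the saddle point and the minima on both sides as optimised at B3LYP-D3(BJ)/def2-SVP, gives a barrier in electronic energy above the reactant at its lowest located minimum in the gas phase of 31.3 kcal/mol at B3LYP-D3(BJ)/def2-SVP, 29.8 kcal/mol at B3LYP-D3(BJ)/6-31G(d), 36.6 kcal/mol at M06-2X/6-311+G(d,p), 30.0 kcal/mol at PBE0-D3(BJ)/def2-TZVP and 30.2 kcal/mol at ωB97M-V/def2-TZVP. In electronic energy in the gas phase, the change from B3LYP-D3(BJ)/def2-SVP to B3LYP-D3(BJ)/6-31G(d)//B3LYP-D3(BJ)/def2-SVP lowers the barrier, counted from the reactant at its lowest located minimum, by 1.5 kcal/mol. In electronic energy in the gas phase, the change from B3LYP-D3(BJ)/def2-SVP to PBE0-D3(BJ)/def2-TZVP//B3LYP-D3(BJ)/def2-SVP lowers the barrier, counted from the reactant at its lowest located minimum, by 1.3 kcal/mol. In electronic energy in the gas phase, the change from B3LYP-D3(BJ)/def2-SVP to M06-2X/6-311+G(d,p)//B3LYP-D3(BJ)/def2-SVP raises the barrier, counted from the reactant at its lowest located minimum, by 5.3 kcal/mol.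

Continuum solvent comes last. Going from the gas phase to a conductor-like polarizable continuum model of toluene at B3LYP-D3(BJ)/def2-SVP, in electronic energy, lowers the barrier, counted from the reactant at its lowest located minimum, by 2.0 kcal/mol, and going from the gas phase to the SMD (solvation model based on density) continuum model of toluene at B3LYP-D3(BJ)/def2-SVP, in electronic energy, lowers the barrier, counted from the reactant at its lowest located minimum, by 2.0 kcal/mol. Going from the gas phase to a conductor-like polarizable continuum model of acetonitrile at B3LYP-D3(BJ)/def2-SVP, in electronic energy, lowers the barrier, counted from the reactant at its lowest located minimum, by 3.7 kcal/mol, and going from the gas phase to the SMD (solvation model based on density) continuum model of acetonitrile at B3LYP-D3(BJ)/def2-SVP, in electronic energy, lowers the barrier, counted from the reactant at its lowest located minimum, by 4.2 kcal/mol.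

Where does the step lead? The path ends with a -18.5 kcal/mol reaction energy in electronic energy between the minima at the two ends of the path at ωB97M-V/def2-TZVP//B3LYP-D3(BJ)/def2-SVP in the gas phase. The geometry's own level has a -15.6 kcal/mol reaction energy in electronic energy between the minima at the two ends of the path at B3LYP-D3(BJ)/def2-SVP in the gas phase. The products stand at a -14.1 kcal/mol reaction energy in electronic energy between the separate, relaxed molecules of the two sides at ωB97M-V/def2-TZVP//B3LYP-D3(BJ)/def2-SVP in the gas phase. The blind forecast of -25.0 kcal/mol for the reaction energy in electronic energy between the separate, relaxed molecules of the two sides at ωB97M-V/def2-TZVP//B3LYP-D3(BJ)/def2-SVP in the gas phase turned out 10.9 kcal/mol too low.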